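Read as drawn, the reaction `CC(=O)c1cc(C)c[n:7]c1.C[C:1]1(C(F)(F)F)[O:4][O:3]1>>CC(=O)c1cc(C)c[n+:7]([O-:4])c1.C[C:1](C(F)(F)F)=[O:3]` places a methyl group and a trifluoromethyl group on C1, the single carbon of the dioxirane ring, while N7 of the pyridine ring carries no substituent.

As drawn, from left to right, this step is an oxidation of a pyridine at nitrogen to its N-oxide by a dioxirane.

The pyridine `CC(=O)c1c[n:7]cc(C)c1` is a six-membered ring with one nitrogen. Both ring neighbours of N7 are carbons bearing hydrogen. One of these neighbours is bonded to the ring carbon that bears an acetyl group, and the other to the ring carbon that bears a methyl group. A further ring carbon bearing hydrogen lies between those two substituted carbons.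

The dioxirane `C[C:1]1(C(F)(F)F)[O:4][O:3]1` is a three-membered ring of one carbon and two oxygens. In it, C1 is bonded to both O3 and O4, and O3 is bonded to O4.

On the product side stands the N-oxide `CC(=O)c1cc(C)c[n+:7]([O-:4])c1`. The new bond is N7-O4, and N7 now has three neighbours: its two ring carbons and O4. As drawn, N7 carries a formal positive charge and O4 a formal negative charge. O4 passes from the dioxirane to N7, and O4-O3 and O4-C1 are both gone.

The second product is the ketone `C[C:1](=[O:3])C(F)(F)F`, an open-chain molecule. Its carbonyl carbon is C1, and O3-C1 rises to a double bond. O3 is now bonded to C1 alone.

Electronic energies in the gas phase are used throughout; the geometries come from B3LYP-D3(BJ)/def2-SVP and stay the same at both levels; reaction energies are differences between the separate, relaxed molecules of the two sides.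

From B3LYP/def2-SVP to B3LYP-D3(BJ)/def2-SVP this step's reaction energy goes from -33.1 kcal/mol to -33.4 kcal/mol: the reaction energy shifts by -0.3 kcal/mol.

In this class, with 36 steps counted, the shift has a median of -0.7 kcal/mol, eight of ten from -1.3 kcal/mol to -0.3 kcal/mol; this step is among those counted and lies at the upper end of that span.

For a further step of this class, the class's rule gives that step's reaction energy at B3LYP-D3(BJ)/def2-SVP as the one at B3LYP/def2-SVP less 0.7 kcal/mol, allowing 0.6 kcal/mol, as far as that span reaches from the median; such a margin covers the move from one level to the other and says nothing of the error left at the second; in this class the margin exceeds half of the median shift (0.6 kcal/mol against 0.7 kcal/mol): eight of ten counted steps shift the same way, by anything from -1.3 kcal/mol to -0.3 kcal/mol, so the rule gives the direction rather than the size.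

For this step the rule yields -33.1 kcal/mol less 0.7 kcal/mol, that is -33.8 kcal/mol, against -33.4 kcal/mol at B3LYP-D3(BJ)/def2-SVP; the difference, 0.4 kcal/mol, is inside the margin; the rule aside, only 0.3 kcal/mol separates the value at B3LYP/def2-SVP from the value at B3LYP-D3(BJ)/def2-SVP: the estimate lies further off than that.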